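In `CC(=O)Oc1cccc([C:6]#[N+:8][S-:1])c1.Cl[C:5]#[CH:9]>>CC(=O)Oc1cccc(-[c:6]2[n:8][s:1][cH:9][c:5]2Cl)c1` two bonds have to be made and none is drawn as broken outright: C6-C5 forms between the nitrile carbon and the chlorine-bearing alkyne carbon, and S1-C9 forms between the terminal sulfur and the alkyne carbon that carries hydrogen. One reactant is a nitrile sulfide, a three-atom chain in which C6 is triple-bonded to N8 and N8 is singly bonded to S1, with a formal positive charge on N8 and a formal negative charge on S1. C6 is attached directly to a benzene ring, and that ring carries an acetoxy group at the position meta to C6. The other reactant is chloroethyne, a small alkyne with chlorine on C5 and hydrogen on C9. The triple bonds C6-N8 and C5-C9 give way to bonds of a ring. The product holds a new five-membered ring of one sulfur, one nitrogen and three carbons, and it carries no formal charges. In that ring C6 bears the aryl group, C5 bears the chlorine, C9 bears the hydrogen, and S1 stands between N8 and C9.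

A card (a summary in numbers, counted over reactions of one class) of this reaction's class rests on 37 reactions that we have computed ourselves; each is, as drawn, a 1,3-dipolar cycloaddition of a nitrile sulfide to an alkyne; they all pair a nitrile sulfide with a terminal alkyne; the card takes, of each reaction, the path that bonds the substituted carbon of the alkyne to the carbon end of the dipole. Electronic energies throughout, at ωB97M-V/def2-TZVP//B3LYP-D3(BJ)/def2-SVP in the gas phase; barriers are measured from the separated molecules. The card's median barrier is 11.8 kcal/mol, and eight of ten of its barriers lie between 10.7 kcal/mol and 12.5 kcal/mol. The card checks itself: one member is left out and estimated by the median of the rest, and so each in turn; the mean miss is 0.6 kcal/mol, and for 100% of the members the estimate comes within two kcal/mol. For this reaction, left out of the count, the card says 11.8 kcal/mol. This reaction's barrier from the calculation itself is 11.7 kcal/mol. This reaction's barrier falls inside the span of eight of ten of the card's barriers. Estimate and calculation lie 0.1 kcal/mol apart, the estimate too high; on the mean the card errs by 0.6 kcal/mol, so this miss is the smaller. At the saddle point, the card has C6-C5 between 2.38 Å and 2.40 Å in eight of ten reactions and estimates 2.38 Å; calculated: 2.38 Å; the card has S1-C9 between 2.66 Å and 2.68 Å in eight of ten reactions and estimates 2.67 Å; calculated: 2.66 Å.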